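Which groups sit on the reacting atoms, as drawn in `C/[C:8](N)=[C:4](\C)C[C:7](=O)[OH:5]>>C[C:8](N)([OH:5])[C:4]1(C)C[C:7]1=O`? C8 bears an amino group and a methyl group, and a double bond joins it to C4. C4 bears a second methyl group and a methylene carbon, and that methylene carbon links C4 to C7. C7 is the carbon of a carboxylic acid group, holding a carbonyl oxygen and the hydroxyl oxygen O5.

The class of this step gathers steps that start from one molecule, drawn from a public data set and recomputed at one level, in each of which, as here, a carbon-carbon bond forms, a carbon-oxygen bond forms, a carbon-oxygen bond breaks and a carbon-carbon double bond becomes a single bond. The sorting looks at the changing bonds and at which of them share an atom, at nothing beyond in the molecule; the members hold up to 10 non-hydrogen atoms.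

Which bonds change, and between which labelled atoms? At C7, C7-O5 breaks and C7-C4 forms. At C8, C8-O5 forms, and the double bond C8-C4 drops to a single bond.

What ring do the reacting atoms make at the saddle point? C8, C4, C7 and O5 form a ring of four atoms there.

What is new in the product `C[C:8](N)([OH:5])[C:4]1(C)C[C:7]1=O`? A three-membered ring closes from C4, the methylene carbon and C7, and C7 is its ketone carbon. C8 now bears a hydroxyl group beside its amino and methyl groups, and C4 is a ring carbon bearing a methyl group and C8.

B3LYP-D3(BJ)/def2-SVP, gas phase, for energies, geometries and harmonic frequencies alike; in this class one molecule passes through the saddle point, and both barriers count from the minimum at the reactant end of the path. A barrier with zero-point energy is the electronic barrier plus the change in the energy that vibrations retain at absolute zero. With zero-point energy the barrier of this step reads 73.0 kcal/mol, in electronic energy 75.5 kcal/mol: they differ by the correction, -2.5 kcal/mol. Among 120 steps of this class the correction runs from -3.4 kcal/mol to -1.7 kcal/mol in four cases of five, with -2.5 kcal/mol as its median; the step told here lies inside that range. For a further step of the class: its electronic barrier less 2.5 kcal/mol, margin 0.9 kcal/mol: enough in at least four of five counted steps. Applied here the rule yields 73.0 kcal/mol, the calculation 73.0 kcal/mol; that leaves 0.0 kcal/mol, which is inside the margin.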